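How far along its path does the saddle point of this step lie, and where does that stand among the steps of its class? In `COC(=O)[C:4](/[CH:9]=[N:8]/C(C)C)=[N+:2]=[N-:5]>>COC(=O)[c:4]1[cH:9][n:8](C(C)C)[n:5][n:2]1`, a methyl ester group sits on C4, the carbon that also carries the diazo unit, and an isopropyl group sits on N8, the imine nitrogen. C9 lies between C4 and N8 and carries one hydrogen as its only substituent. N2 is bonded to C4 and to N5, and N5, the end of the diazo unit, carries no group at all. As drawn, from left to right, this step is a ring closure of an alpha-diazoimine to a 1,2,3-triazole.

The reactant is an open chain: N5, N2, C4, C9 and N8 are linked in a row, with the ester group on C4 and the isopropyl group on N8 as its side branches. N5 and N8 stand at the two ends of that row. The new bond N8-N5 joins them, so a ring closes. It links a nitrogen that bears no group to a nitrogen that bears the isopropyl group. This is the one bond that forms, and no bond breaks as drawn. N8-C9, a double bond in the reactant, drops to a single bond, and N8 then has three single bonds: to C9, to N5 and to the isopropyl group. C9-C4, a single bond in the reactant, gains double-bond character, and C4-N2, a double bond in the reactant, drops to a single bond. N2-N5 stays in place as a link of the ring. In the reactant, N2 carries a formal positive charge and N5 a formal negative charge; the product carries no formal charges. The product, `COC(=O)[c:4]1[cH:9][n:8](C(C)C)[n:5][n:2]1`, is a five-membered ring of two carbons and three nitrogens, and it is an isomer of the reactant, since no atom enters or leaves. All five atoms of the row become ring atoms. The ester group stays on C4, the hydrogen stays on C9 and the isopropyl group stays on N8.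

Energies are electronic, at B3LYP-D3(BJ)/def2-SVP in the gas phase, counted from the minimum at the reactant end of the path; how far a bond has come means the share made of its change in Wiberg bond order between the path's two ends. 7.1 kcal/mol up to the saddle point, -18.0 kcal/mol from end to end of the path. The saddle point in numbers: N8-N5 2.26 Å (bond order 0.31). At the saddle point the forming bond has come 22% of its way; its class, 54 steps computed alike, has a median of 20%, with eight of ten from 16% to 23%: this step lies at the upper edge of that span, within a point of its end. Up to a reaction energy of -22.4 kcal/mol, their median, these steps make up the more downhill half, with saddle points at a median of 19%; the other half at 21%: in this class the bonds have come less far at the saddle points of the more downhill steps; this step is of the less downhill half. Beside two other classes computed alike, from the most downhill on, each with its median reaction energy and the median of how far the bonds have come at its saddle points: 258 steps of the kind a 1,3-dipolar cycloaddition of an azomethine ylide to an alkene: -43.0 kcal/mol, 27%; this step's own class, 54 steps: -22.4 kcal/mol, 20%; 45 steps of the kind a loss of dihydrogen from a cyclohexa-1,4-diene to an arene: -3.4 kcal/mol, 47%. Eight of ten or more of the steps of this step's class keep within 4 points of its median; allow for as much on a next step of the class; less far the more downhill that next step is.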